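The groups at the reacting atoms can be read from the drawing of the step: `C[N-:6][N+:3]#[C:2]c1ccc(F)cc1.Br[C:5]#[CH:8]>>C[n:6]1[n:3][c:2](-c2ccc(F)cc2)[cH:8][c:5]1Br`.

In `C[N-:6][N+:3]#[C:2]c1ccc(F)cc1` a methyl group sits on N6, the atom with the formal negative charge. N3, the atom with the formal positive charge, stands between N6 and C2. C2 carries a phenyl ring with a fluorine atom para to the link to C2. In `Br[C:5]#[CH:8]` a bromine atom sits on C5 and a hydrogen atom on C8, and these two carbons are joined by a triple bond.

As drawn, from left to right, this step is a 1,3-dipolar cycloaddition of a nitrile imine to an alkyne.

Which atoms meet? The product `C[n:6]1[n:3][c:2](-c2ccc(F)cc2)[cH:8][c:5]1Br` settles that. Its ring has five atoms, in the order N6, N3, C2, C8, C5, and the ring closes through the bond from C5 to N6. Two bonds form: C2-C8 and N6-C5. The carbon with the fluorophenyl group thus meets the carbon with the hydrogen atom, and the nitrogen with the methyl group meets the carbon with the bromine atom.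

Does any bond break? None does. The three bonds that were already there, N3-N6, C2-N3 and C8-C5, all remain as bonds of the new ring. C2-N3 is drawn as a triple bond in the first reactant, and C8-C5 as a triple bond in the second. Drawn with alternating bonds, the product has each of them as a double bond. N3-N6 is drawn as a single bond in the first reactant.

What becomes of the groups? Each stays on its atom. The methyl group remains on N6, the fluorophenyl group on C2, the hydrogen atom on C8 and the bromine atom on C5. In the product the methyl group and the bromine atom stand on neighbouring ring atoms, N3 carries no group, and no formal charge is drawn.

What do the reacting atoms form between the two ends of the path? At the saddle point N6, N3, C2, C8 and C5 form a ring of five atoms, with C2-C8 and N6-C5 as the two forming bonds.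

At B3LYP-D3(BJ)/def2-SVP in the gas phase: electronic energies, counted from the complex of the two partners; a bond's progress is the share made of its change in Wiberg bond order between the path's two ends. 7.1 kcal/mol is the barrier, -113.5 kcal/mol the reaction energy. The saddle point in numbers: C2-C8 2.42 Å (bond order 0.19) and N6-C5 2.44 Å (bond order 0.17). On the mean the two forming bonds have come 14% of their way at the saddle point; the 149 steps of its class computed alike show a median of 15%, eight of ten between 13% and 17%: this step lies at the lower edge of that span, within a point of its end. Of these steps the half with a reaction energy of -107.9 kcal/mol or under has its saddle points at a median of 14%, the other half at 16%: 2 points apart, the more downhill half the less far along, but step by step the tie is weak (a correlation of +0.44 between reaction energy and progress; under +0.50): in this class the two halves do not part clearly; this step is of the more downhill half. Its class beside two others computed alike, in the order of their median reaction energies; each gives that median and the median of how far the bonds have come at the saddle points: this step's own class, 149 steps: -107.9 kcal/mol, 15%; 251 steps of the kind a [2+2] cycloaddition of two ketenes to a 4-alkylidene beta-lactone (the diketene type): -30.8 kcal/mol, 33%; 632 steps of the kind an electrocyclic ring opening of a cyclobutenone to a vinylketene: -1.5 kcal/mol, 59%. A next step of this step's class has 2 points to allow for around the class's median: eight of ten or more of its steps keep within that.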